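Question: the ether `C=COCC(=C)Br` can rearrange to `C=C(Br)CCC=O` through a ring of six reacting atoms shaped as a chair or as a boat; which shape has which barrier, and how wide is the gap?

Start with the drawn structure, `Br[C:8]([CH2:4][O:3][CH:1]=[CH2:5])=[CH2:9]`. The oxygen O3 links two fragments. On one side it is bonded to C1, a vinyl carbon that is doubly bonded to the methylene end C5. On the other side it is bonded to the methylene carbon C4, which is attached to C8. C8 carries the bromine and is doubly bonded to the methylene end C9. C1, C5, C9 and C4 carry nothing but hydrogen, and the bromine on C8 is the only substituent on the reacting atoms.

The labelled reaction is `Br[C:8]([CH2:4][O:3][CH:1]=[CH2:5])=[CH2:9]>>Br[C:8](=[CH2:4])[CH2:9][CH2:5][CH:1]=[O:3]`. C5-C9 forms. O3-C4 breaks. C1-O3 rises to a double bond, which gives the aldehyde group of the product, and C4-C8 rises to a double bond. C5-C1 drops to a single bond, and C8-C9 drops to a single bond. The bromine stays on C8, which is again an alkene carbon in the product. Both paths change these same six bonds and end in the same product. The fork lies only in the shape of the ring of six atoms at the transition state, and the paths go by the names chair and boat.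

What would one say from the structures alone? The forecaster reasoned that the chair would keep the two partly bonded fragments staggered. It reasoned that the boat would eclipse the breaking and forming bonds and, mistakenly, that it would push the ends of the fragments toward each other; it is their middle atoms, C1 and C8, that a boat brings closer. The forecaster judged that the hydrogen-only positions would give no bias between the shapes, and it thought that the bromine on the middle carbon of the allyl fragment would occupy the same place in both. The forecaster expected that the chair path would have the lower barrier, with the customary gap left uneroded.

For the energies a convention is needed: barriers are counted from the reactant at its lowest located minimum; unless something else is named they are given in electronic energy, in the gas phase, at ωB97M-V/def2-TZVP//B3LYP-D3(BJ)/def2-SVP. On the order of the two barriers, the blind forecast that the chair path would have the lower barrier holds: the barrier in electronic energy above the reactant at its lowest located minimum at ωB97M-V/def2-TZVP//B3LYP-D3(BJ)/def2-SVP in the gas phase on the boat path, 36.5 kcal/mol, is higher than that on the chair path, 32.9 kcal/mol. The calculation states the difference directly: the barrier in electronic energy above the reactant at its lowest located minimum at ωB97M-V/def2-TZVP//B3LYP-D3(BJ)/def2-SVP in the gas phase of the chair path lies 3.6 kcal/mol below that of the boat path. The chair path is favoured over the boat path, of the paths computed. The blind forecast of 5.0 kcal/mol for the gap by which the chair path would lie below the other, both barriers taken in electronic energy above the reactant at its lowest located minimum at ωB97M-V/def2-TZVP//B3LYP-D3(BJ)/def2-SVP in the gas phase, came out 1.4 kcal/mol too large, which counts as a hit.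

Both paths share their end points, and the reaction energy in electronic energy between the separate, relaxed molecules of the two sides at ωB97M-V/def2-TZVP//B3LYP-D3(BJ)/def2-SVP in the gas phase on the boat path, -18.7 kcal/mol, and that on the chair path, -18.7 kcal/mol, are about the same.

Next, what sets the two transition states apart? For the electronic quantities, the bond orders are of Wiberg's kind, in the IAO basis and the charges are IAO charges, at B3LYP-D3(BJ)/def2-SVP. As to where on the path the saddle points lie, the transition state is central in both paths. Across the bonds and atoms of the ring, the two paths are about the same in the share of its change in bond order that C5-C9 has made, the share of its change in bond order that O3-C4 has made, the charge on O3, the charge on C4 and the charge on C9, all at the transition state. The remaining atom with a charge for each shape is C5: the calculation finds -0.31 e on C5 at the chair transition state and -0.33 e on C5 at the boat transition state.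

The last check is the level at which the geometries themselves were optimised, where the barrier in electronic energy above the reactant at its lowest located minimum at B3LYP-D3(BJ)/def2-SVP in the gas phase on the chair path, 28.7 kcal/mol, is lower than that on the boat path, 31.6 kcal/mol.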